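`O=c1o[cH:5][c:1](C(F)(F)F)[cH:2][cH:7]1.c1ccc([C:9]#[CH:4])nc1>>O=C1O[C@@H:5]2[C:1](C(F)(F)F)=[CH:2][C@H:7]1[CH:4]=[C:9]2c1ccccn1`

`O=c1o[cH:5][c:1](C(F)(F)F)[cH:2][cH:7]1.[CH:4]#[CH:9]>>O=C1O[C@@H:5]2[C:1](C(F)(F)F)=[CH:2][C@H:7]1[CH:4]=[CH:9]2`

The two reactions shown share their class: either one, taken from left to right as drawn, is a Diels-Alder reaction of a 2-pyrone with an alkyne.

The 2-pyridyl member and the hydrogen member have the same pyrone on the left-hand side, `O=c1[cH:7][cH:2][c:1](C(F)(F)F)[cH:5]o1`: a six-membered ring of the ring oxygen, the carbonyl carbon, C5, C1, C2 and C7, with the trifluoromethyl group on C1. Beside it stands an alkyne whose triple bond joins C4 and C9. On the right-hand side of each reaction stands one molecule, a bridged bicycle with C5 and C7 as its bridgeheads. Three two-atom bridges link them: the ring oxygen with the carbonyl carbon, C1 with C2, and C9 with C4. Two bonds form, C7-C4 and C5-C9, and no bond between two atoms is lost outright. Within the pyrone ring, C1-C5 drops to a single bond, C7-C2 drops to a single bond and C2-C1 rises to a double bond. C4-C9, triple on the left-hand side, is a double bond on the right-hand side. The one group that is changed stands on C9: the 2-pyridyl member has a 2-pyridyl ring there, joined through the ring carbon next to the nitrogen, and the hydrogen member has a hydrogen. On the left-hand side this group sits directly on an atom whose bonds change, the alkyne carbon C9. On the right-hand side it sits on that same atom, now a bridge atom next to the bridgehead C5.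

Lower means further towards the negative; at 1.0 kcal/mol or less apart, two reaction energies are too close to call; in the solvent model no structure is relaxed again: reactants and products stand as optimised in the gas phase; a reaction energy is, for both members, the difference between the separate, relaxed molecules of the two sides, left-hand side subtracted from right-hand side; neither the kind of energy nor the level changes: each number is an electronic reaction energy at B3LYP-D3(BJ)/def2-SVP.

In the gas phase the 2-pyridyl member shows a reaction energy of -43.5 kcal/mol, the hydrogen member one of -39.7 kcal/mol: the 2-pyridyl member is lower in reaction energy by 3.8 kcal/mol.

The 2-pyridyl member's reaction energy in a conductor-like polarizable continuum model of toluene amounts to -42.2 kcal/mol, the hydrogen member's to -38.6 kcal/mol; the 2-pyridyl member's reaction energy is the lower of the two, by 3.6 kcal/mol.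

Subtracting the 2-pyridyl member's reaction energy from the hydrogen member's gives the energy of a formal exchange: the hydrogen member's reaction forwards, the 2-pyridyl member's backwards.

The shifts from the gas phase to the conductor-like model of toluene are +1.3 kcal/mol (the 2-pyridyl member) and +1.1 kcal/mol (the hydrogen member); the difference between the two changes by 0.2 kcal/mol, from +3.8 kcal/mol to +3.6 kcal/mol.

In this class, where 533 pairs of 315 reactions are counted, signs aside, the median is 1.1 kcal/mol for a reaction energy's shift and 0.3 kcal/mol for a difference's change, and 0.5 kcal/mol bounds the change in eight pairs out of ten; 414 pairs can be ranked in the gas phase, and in the conductor-like model of toluene the ranking is unchanged in 395, reversed in none and lost, as too close, in 19; this pair is part of that count.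

For a pair of the class that was not counted, no correction is applied: the difference in the gas phase is taken over in the conductor-like model of toluene, and eight times out of ten that misses by 0.5 kcal/mol or less; the ranking is kept in 395 of 414 ranked pairs; the 0.3 kcal/mol of a difference compares with 1.1 kcal/mol for a reaction energy on its own: at least double; what is measured is the change of medium, not the error of the continuum model.

This pair's own difference changes by 0.2 kcal/mol between the two settings, within the rule's 0.5 kcal/mol; the ranking is the same both times: the 2-pyridyl member lies lower in the gas phase and in the conductor-like model of toluene.

How often such an estimate holds was counted on some computed cases of the class; for further cases it may hold less often.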